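`C[O-:5].N#Cc1ccc([CH2:1][Br:7])cc1`

As drawn, the reacting carbon C1 is a methylene group that carries the bromine Br7 and is joined directly to a benzene ring; across that ring from it stands a cyano group. The other reactant, `C[O-:5]`, bears its formal negative charge on O5, which has only a methyl group beside it. In the step `C[O-:5].N#Cc1ccc([CH2:1][Br:7])cc1>>C[O:5][CH2:1]c1ccc(C#N)cc1.[Br-:7]` the O5-C1 bond forms and the C1-Br7 bond breaks, leaving `COCc1ccc(C#N)cc1` and free `[Br-]`.

From these structures the forecaster reasoned that the ring next to C1 would spread the developing charge at the saddle point. The forecaster argued that the cyano group would draw density through the ring and make C1 easier to attack. A small, strongly basic oxygen anion and a polarizable leaving group should, it reasoned, both add to the ease of the step. For the reaction energy the forecaster expected a stronger bond to replace a weaker one, and it thought that the continuum would favour the compact anion and so cancel part of the release.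

A word on convention precedes the energies: barriers are counted from the separated molecules; the geometries were optimised in that medium too; unless something else is named they are given in electronic energy, in a conductor-like polarizable continuum model of acetonitrile, at ωB97M-V/def2-TZVP//B3LYP-D3(BJ)/ma-def2-SVP (with p functions on hydrogen). On that footing the saddle point has a barrier in electronic energy above the separated molecules at ωB97M-V/def2-TZVP//B3LYP-D3(BJ)/ma-def2-SVP (with p functions on hydrogen) in a conductor-like polarizable continuum model of acetonitrile that comes to -1.0 kcal/mol. The blind forecast of 11.0 kcal/mol for the barrier in electronic energy above the separated molecules at ωB97M-V/def2-TZVP//B3LYP-D3(BJ)/ma-def2-SVP (with p functions on hydrogen) in a conductor-like polarizable continuum model of acetonitrile was 12.0 kcal/mol too high. For the two sides of the equation the result is a reaction energy of -56.6 kcal/mol in electronic energy between the separate, relaxed molecules of the two sides at ωB97M-V/def2-TZVP//B3LYP-D3(BJ)/ma-def2-SVP (with p functions on hydrogen) in a conductor-like polarizable continuum model of acetonitrile. As to this second quantity, the blind forecast of -30.0 kcal/mol for the reaction energy in electronic energy between the separate, relaxed molecules of the two sides at ωB97M-V/def2-TZVP//B3LYP-D3(BJ)/ma-def2-SVP (with p functions on hydrogen) in a conductor-like polarizable continuum model of acetonitrile was 26.6 kcal/mol too high.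

The same saddle point can be quoted in other kinds of energy. With the vibrational ground level included, going from electronic energy to electronic energy with zero-point energy at B3LYP-D3(BJ)/ma-def2-SVP (with p functions on hydrogen) in a conductor-like polarizable continuum model of acetonitrile moves the barrier, counted from the separated molecules, by 0.4 kcal/mol, which counts as about the same. The enthalpy of activation is the difference in enthalpy between the transition state and the chosen starting point, thermal contributions included. In this case going from electronic energy to enthalpy at B3LYP-D3(BJ)/ma-def2-SVP (with p functions on hydrogen) in a conductor-like polarizable continuum model of acetonitrile moves the barrier, counted from the separated molecules, by 0.5 kcal/mol, which counts as about the same. The next kind behaves differently: going from electronic energy to free energy (harmonic, 1 atm) at B3LYP-D3(BJ)/ma-def2-SVP (with p functions on hydrogen) in a conductor-like polarizable continuum model of acetonitrile raises the barrier, counted from the separated molecules, by 9.4 kcal/mol. If the low modes are treated separately, going from electronic energy to free energy (low modes after Grimme, 1 atm) at B3LYP-D3(BJ)/ma-def2-SVP (with p functions on hydrogen) in a conductor-like polarizable continuum model of acetonitrile raises the barrier, counted from the separated molecules, by 10.4 kcal/mol. Changing the standard state of the harmonic value leads to a barrier in free energy (harmonic, 1 M) above the separated molecules at ωB97M-V/def2-TZVP//B3LYP-D3(BJ)/ma-def2-SVP (with p functions on hydrogen) in a conductor-like polarizable continuum model of acetonitrile that comes to 6.5 kcal/mol, and the corresponding figure with the low modes corrected is a barrier in free energy (low modes after Grimme, 1 M) above the separated molecules at ωB97M-V/def2-TZVP//B3LYP-D3(BJ)/ma-def2-SVP (with p functions on hydrogen) in a conductor-like polarizable continuum model of acetonitrile that comes to 7.5 kcal/mol.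

What remains is the starting point of the count. The two reactants form a complex ahead of the saddle point, and from it the optimised structures yield a barrier in electronic energy above the complex of the two partners at ωB97M-V/def2-TZVP//B3LYP-D3(BJ)/ma-def2-SVP (with p functions on hydrogen) in a conductor-like polarizable continuum model of acetonitrile that comes to 3.0 kcal/mol. The analogous quantity with thermal terms is a barrier in free energy (harmonic, 1 M) above the complex of the two partners at ωB97M-V/def2-TZVP//B3LYP-D3(BJ)/ma-def2-SVP (with p functions on hydrogen) in a conductor-like polarizable continuum model of acetonitrile that comes to 4.4 kcal/mol. At the level of the geometries, counted from the complex of the two partners the barrier in electronic energy at B3LYP-D3(BJ)/ma-def2-SVP (with p functions on hydrogen) in a conductor-like polarizable continuum model of acetonitrile is 3.0 kcal/mol higher than counted from the separated molecules. One caution: in a basis of this size each partner borrows the other's basis functions once the two are close, which lowers the complex and the transition state by a few kcal/mol against the separated molecules (basis-set superposition).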